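What happens in this step, `C/[C:6](=[N:2]\C(F)F)[O:9][c:7]1ccccc1>>C[C:6]([N:2](C(F)F)[c:7]1ccccc1)=[O:9]`, and how high is its barrier?

Let us take it slowly and begin with the drawing on the left. C6 carries a methyl group, a double bond to N2 and a single bond to O9. N2 has one further neighbour, the carbon of the difluoromethyl group, with its two fluorine atoms and its hydrogen. O9 links C6 to C7, and C7 is one carbon of a phenyl ring. So the phenyl ring stands on oxygen and the difluoromethyl group stands on nitrogen.

Now the drawing on the right. The methyl group stays on C6 and the difluoromethyl group stays on N2, but the phenyl ring now stands on N2 through C7, and O9 has C6 as its one neighbour. Both sides hold the same atoms, and neither side carries a formal charge. As drawn, from left to right, this step is a Chapman rearrangement.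

Compare the two sides bond by bond. C7-N2 is a new bond and C7-O9 breaks. In the same step C6-N2 drops to a single bond and O9-C6 rises to a double bond. Inside the phenyl ring the drawing shows no change.

The drawing stops there, and for the path we need the calculation. From here on, the level is B3LYP-D3(BJ)/def2-SVP in the gas phase and the energies are given in electronic energy, unless something else is named; a barrier is counted from the minimum at the reactant end of the path. Bond orders are Wiberg bond orders in the IAO basis. The path has a single stage.

Follow C7 along that path, and keep an eye on its two partners, N2 and O9. 4% into the stretch of the path in which the bonds change, the electronic energy at B3LYP-D3(BJ)/def2-SVP in the gas phase stands at 20.9 kcal/mol above the minimum at the reactant end of the path; C7-N2 is 2.21 Å long (bond order 0.06), C7-O9 is 1.46 Å long (0.90).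

Where does the transition state lie? The transition state lies at 46% of the stretch of the path in which the bonds change. How far have C7-N2 and C7-O9 changed there? The two forming and breaking bonds have made 47% of their change in bond order at the transition state, on average: by that measure (under 40% early, over 60% late) it is central; where it lies on the way, in per cent of the stretch, is another measure. And how high does the path stand at that point? In the calculation, the climb comes out as a 43.2 kcal/mol barrier in electronic energy above the minimum at the reactant end of the path at B3LYP-D3(BJ)/def2-SVP in the gas phase. Right beside it stands a 44.9 kcal/mol barrier in electronic energy above the minimum at the reactant end of the path at ωB97M-V/def2-TZVP//B3LYP-D3(BJ)/def2-SVP in the gas phase.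

Now back to C7, and to the same two partners, N2 and O9. 99% into the stretch of the path in which the bonds change, the electronic energy at B3LYP-D3(BJ)/def2-SVP in the gas phase stands at 6.9 kcal/mol above the minimum at the reactant end of the path; C7-N2 is 1.54 Å long (bond order 0.92), C7-O9 is 2.27 Å long (0.04). The point at 99% of that stretch is not the path's end: its energy stands 23.7 kcal/mol above the minimum at the product end of the path. The step has a reaction energy of -16.8 kcal/mol in electronic energy between the minima at the two ends of the path at B3LYP-D3(BJ)/def2-SVP in the gas phase.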